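How does this azide join this alkyne, and how high is the barrier on the way?

Let us begin with the drawing, since everything can be read forward from it: `COC(=O)[N:3]=[N+:8]=[N-:6].C1COC(C[C:2]#[CH:4])O1>>COC(=O)[n:3]1[n:8][n:6][c:2](CC2OCCO2)[cH:4]1`.

Take the azide end. It is a chain of three nitrogens, N3, N8 and N6. N8 bears the positive formal charge and N6 the negative one. N3 carries a carbonyl group, and the carbon of that carbonyl group carries a methoxy group.

Now take the alkyne. C2 and C4 are joined by the triple bond. C4 carries one hydrogen, and C2 carries a methylene group. That methylene group leads to a ring carbon bonded to two oxygens. This ring has five members, and it appears unchanged on the right-hand side of the drawing.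

Next, compare the two sides. On the right, N3 is bonded to C4 and N6 is bonded to C2. So the new bonds are N3-C4 and N6-C2. The new ring has five members, three nitrogens and two carbons. N3 keeps its carbonyl group, C4 its hydrogen and C2 its methylene group.

The step drawn here, read from left to right, is a 1,3-dipolar cycloaddition of an azide to an alkyne.

N3-C4 and N6-C2 are the bonds to watch. Open for now are the place of the transition state, its height and the reaction energy. Before we take them, here are the conventions for what comes next: the setting, unless another is named: electronic energy, B3LYP-D3(BJ)/def2-SVP, the gas phase, with a barrier measured from the complex of the two partners. Also, bond orders are Wiberg bond orders in the IAO basis and charges are IAO charges.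

Now look at N3-C4 and N6-C2 on the path: at 25% of the stretch of the path in which the bonds change, the electronic energy at B3LYP-D3(BJ)/def2-SVP in the gas phase is 23.0 kcal/mol above the complex of the two partners, with N3-C4 at 2.27 Å (bond order 0.19), N6-C2 at 2.27 Å (0.22).

Where does the transition state lie? The transition state comes at 33% of the stretch of the path in which the bonds change.

How high does it stand? In the calculation, the climb comes to a 23.5 kcal/mol barrier at B3LYP-D3(BJ)/def2-SVP in the gas phase, in electronic energy, above the complex of the two partners. Beside it stands a 27.5 kcal/mol barrier at ωB97M-V/def2-TZVP//B3LYP-D3(BJ)/def2-SVP in the gas phase, in electronic energy, above the complex of the two partners.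

Is this transition state early or late? Early or late is judged here by the bond orders: on average the two forming bonds have come 23% of their way at the transition state (early under 40%, late over 60%), which makes it early; the place on the way, in per cent of the stretch, is a second measure.

The path runs in one stage.

Now return to N3-C4 and N6-C2 once more: at 100% of the stretch of the path in which the bonds change, the electronic energy at B3LYP-D3(BJ)/def2-SVP in the gas phase is 35.0 kcal/mol below the complex of the two partners, with N3-C4 at 1.48 Å (bond order 1.13), N6-C2 at 1.40 Å (1.22).

The point at 100% of that stretch is not the path's end: its energy stands 24.5 kcal/mol above the minimum at the product end of the path.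

The calculation gives a -59.5 kcal/mol reaction energy at B3LYP-D3(BJ)/def2-SVP in the gas phase, in electronic energy, between the minima at the two ends of the path.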